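I start with the drawing, `C1CC1[N+:9](=[CH2:5])[O-:4].C/[CH:1]=[CH:6]/CO>>C[C@H:1]1[O:4][N:9](C2CC2)[CH2:5][C@@H:6]1CO`. N9 carries the cyclopropyl group and a formal positive charge. O4 sits on N9 and holds the formal negative charge. C5 is a methylene end on N9. On the other partner, C1 bears a methyl group and C6 bears a hydroxymethyl group. C1 and C6 are joined by a double bond.

Now the bonds. C5-C6 forms. O4-C1 forms. C5-N9 drops to a single bond, and C6-C1 drops to a single bond. So C1, O4, N9, C5 and C6 close a ring of five atoms.

The step drawn here, read from left to right, is a 1,3-dipolar cycloaddition of a nitrone to an alkene.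

The forecaster reasoned that the cyclopropyl group would make the dipole a bit more reactive toward this alkene. The forecaster judged that two substituents on the alkene would push the barrier above that of a singly substituted alkene. It reasoned that trading two pi bonds for two sigma bonds would release energy. It thought the nitrogen-oxygen bond and the new ring would temper that gain.

How high is the climb, then? I fix my terms: unless the sentence names something else, read every energy as electronic energy at ωB97M-V/def2-TZVP on geometries from B3LYP-D3(BJ)/def2-SVP in the gas phase and every barrier as measured from the separated molecules. The climb to the saddle point comes out as a barrier of 17.3 kcal/mol at ωB97M-V/def2-TZVP//B3LYP-D3(BJ)/def2-SVP in the gas phase, in electronic energy, above the separated molecules. The blind forecast of 16.5 kcal/mol for the barrier in electronic energy above the separated molecules at ωB97M-V/def2-TZVP//B3LYP-D3(BJ)/def2-SVP in the gas phase turned out 0.8 kcal/mol too low, which counts as a hit.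

Now I keep those geometries and change the level. With the saddle point and the minima on both sides kept as optimised at B3LYP-D3(BJ)/def2-SVP, the barrier in electronic energy above the separated molecules in the gas phase comes to 11.7 kcal/mol at B3LYP-D3(BJ)/def2-SVP, 11.1 kcal/mol at B3LYP-D3(BJ)/6-31G(d), 17.2 kcal/mol at B3LYP-D3(BJ)/def2-TZVP, 17.5 kcal/mol at ωB97X-D/6-311+G(d,p) and 17.3 kcal/mol at ωB97M-V/def2-TZVP. I hold each one against the level of the geometry itself, one at a time. First, in electronic energy in the gas phase, the change from B3LYP-D3(BJ)/def2-SVP to B3LYP-D3(BJ)/6-31G(d)//B3LYP-D3(BJ)/def2-SVP moves the barrier, counted from the separated molecules, by 0.6 kcal/mol: the two values count as about the same. Second, in electronic energy in the gas phase, the change from B3LYP-D3(BJ)/def2-SVP to B3LYP-D3(BJ)/def2-TZVP//B3LYP-D3(BJ)/def2-SVP raises the barrier, counted from the separated molecules, by 5.5 kcal/mol. Third, in electronic energy in the gas phase, the change from B3LYP-D3(BJ)/def2-SVP to ωB97X-D/6-311+G(d,p)//B3LYP-D3(BJ)/def2-SVP raises the barrier, counted from the separated molecules, by 5.8 kcal/mol.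

That settles the climb. I move on to where the step leads. The step has a -24.5 kcal/mol reaction energy at ωB97M-V/def2-TZVP//B3LYP-D3(BJ)/def2-SVP in the gas phase, in electronic energy, between the minima at the two ends of the path. The path gives a -18.2 kcal/mol reaction energy at B3LYP-D3(BJ)/def2-SVP in the gas phase, in electronic energy, between the minima at the two ends of the path. The calculation gives a -37.2 kcal/mol reaction energy at ωB97M-V/def2-TZVP//B3LYP-D3(BJ)/def2-SVP in the gas phase, in electronic energy, between the separate, relaxed molecules of the two sides. The blind forecast of -30.0 kcal/mol for the reaction energy in electronic energy between the separate, relaxed molecules of the two sides at ωB97M-V/def2-TZVP//B3LYP-D3(BJ)/def2-SVP in the gas phase turned out 7.2 kcal/mol too high.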